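`c1ccc(-[c:1]2nc[cH:7][n:5][n:2]2)cc1.CC[C:3]#[CH:6]`

Which of C1-C3, C7-C6, C1-N2 and N5-C7 are made and which are broken in `c1ccc(-[c:1]2nc[cH:7][n:5][n:2]2)cc1.CC[C:3]#[CH:6]>>CC[c:3]1[c:1](-c2ccccc2)nc[cH:7][cH:6]1.[N:5]#[N:2]`?

As drawn, from left to right, this step is a Diels-Alder reaction of a triazine or pyridazine with an alkyne in which dinitrogen leaves in the same kinetic step.

From the saddle point the path followed at this level leads down to the aromatic ring and dinitrogen and passes the bicyclic adduct's geometry without stopping at a minimum.

What stands on the left? One molecule is a triazine carrying a phenyl group. Its ring is six-membered, with three carbons and three nitrogens. The other molecule is a terminal alkyne with an ethyl group on one end of its triple bond.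

Which atoms of the triazine take part? C1 and C7 stand opposite each other in the ring. C1 lies between N2 and the ring nitrogen that bears no label, and it carries the phenyl group. C7 is bonded to N5 and to an unlabelled ring carbon, and it carries one hydrogen. N2 and N5 are bonded to each other and carry no substituent.

Which atoms of the alkyne take part? C3 carries the ethyl group, and C6 carries one hydrogen.

Which bonds are new on the right? C1-C3 forms and joins the phenyl-bearing carbon to the ethyl-bearing carbon. C7-C6 forms and joins two carbons that each carry one hydrogen.

Which bonds are gone? C1-N2 breaks, and N5-C7 breaks. N2 and N5 leave the ring as dinitrogen, a molecule of two triply bonded nitrogens.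

What stands on the right beside dinitrogen? It is a pyridine. Its ring is six-membered, with five carbons and one nitrogen. C3-C6, the triple bond of the alkyne, is a ring bond of this pyridine.

All energies are electronic energies in the gas phase; a reaction energy is the difference between the separate, relaxed molecules of the two sides; both levels are run on one set of geometries, from B3LYP-D3(BJ)/def2-SVP.

This step's reaction energy reads -93.7 kcal/mol at M06-2X/def2-TZVP and -95.6 kcal/mol at ωB97M-V/def2-TZVP; the shift is -1.9 kcal/mol.

For this class (156 counted steps), the median shift is -1.3 kcal/mol and eight of ten fall between -2.0 kcal/mol and -0.8 kcal/mol; this step, one of those counted, lies inside that span.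

With a further step of this class in hand, take 1.3 kcal/mol off its reaction energy at M06-2X/def2-TZVP to estimate the one at ωB97M-V/def2-TZVP, allowing 0.7 kcal/mol (how far the span above reaches from its median); that margin is on the change of level alone.

For this step the rule yields -93.7 kcal/mol less 1.3 kcal/mol, that is -95.0 kcal/mol; the calculation at ωB97M-V/def2-TZVP has -95.6 kcal/mol; 0.6 kcal/mol apart, inside the margin.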